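Which bonds have to be made, and which broken, between the labelled atoms of `[CH2:3]=[S+:1][O-:6].C/[CH:7]=[CH:2]\C=O>>C[C@H:7]1[O:6][S:1][CH2:3][C@H:2]1C=O`? The step drawn here, read from left to right, is a 1,3-dipolar cycloaddition of a sulfine (a thiocarbonyl oxide) to an alkene. On the left you have the sulfine `[CH2:3]=[S+:1][O-:6]`, with a methylene end at C3, the formal plus charge on S1 in the middle and the formal minus charge on O6. Its partner is the alkene `C/[CH:7]=[CH:2]\C=O`: C2 carries a formyl group, C7 carries a methyl group, and the two groups are drawn cis across C2-C7. What stands on the right? One neutral molecule, `C[C@H:7]1[O:6][S:1][CH2:3][C@H:2]1C=O`, with a five-membered ring of O6, S1, C3, C2 and C7. Which bonds are new there? C3-C2 forms, joining the methylene end to the formyl-bearing carbon, and O6-C7 forms, joining the oxygen to the methyl-bearing carbon. And what is gone? Two double bonds: C3-S1 drops to a single bond, and C2-C7 drops to a single bond. The formal charges on S1 and O6 are gone as well. C2 and C7 are both stereocentres in the product, each with its configuration drawn. The class is one in which two molecules become one; the geometries, the harmonic frequencies and the energies all come from one level, B3LYP-D3(BJ)/def2-SVP in the gas phase; the two reaction energies told here are taken between the separate, relaxed molecules of the two sides, as the product side's energy less the reactant side's; each species counts as an ideal gas at 1 atm, 298.15 K. This step has an electronic reaction energy of -42.5 kcal/mol; in free energy it stands at -24.8 kcal/mol: a correction of +17.7 kcal/mol. +14.1 kcal/mol is the entropy term by itself: two freely moving molecules have become one, which trades translation and rotation for vibration; beside the entropy term stands +3.6 kcal/mol of zero-point energy and thermal enthalpy. Taking every class together, over 22,021 computed steps in which two molecules become one, none larger than 28 non-hydrogen atoms, the median correction is +18.1 kcal/mol, four in five from +16.1 kcal/mol to +19.7 kcal/mol; where no class is known, add 18.1 kcal/mol to the electronic reaction energy and keep a margin of 2.0 kcal/mol. That count is mostly of cycloadditions, though, and a whole class of any kind can lie outside its margin, often at about 15 kcal/mol. Counting this class alone, 512 steps give a median correction of +18.6 kcal/mol, four in five between +17.7 kcal/mol and +19.7 kcal/mol; the step told here stands at the lower end of that range. On a further step of the class the estimate of the reaction energy in free energy is its electronic reaction energy plus 18.6 kcal/mol, give or take 1.1 kcal/mol, as far as that range reaches from the median; it is the correction's spread that the margin measures: how accurate the reaction energy is at this level is another matter. On this step the coarser rule gives -24.4 kcal/mol against -24.8 kcal/mol computed: 0.4 kcal/mol apart, inside the coarser rule's margin of 2.0 kcal/mol. Worked with the class's median, -42.5 kcal/mol plus 18.6 kcal/mol comes to -23.9 kcal/mol, 0.9 kcal/mol from the computed -24.8 kcal/mol, inside the class's margin of 1.1 kcal/mol; on this step the rule by the count of molecules is the closer of the two. A basis as small as def2-SVP describes oxidised sulfur poorly. With the geometries unchanged, a better level, ωB97M-V/def2-TZVP, gives this step an electronic reaction energy of -35.2 kcal/mol.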